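Question: how far have the bonds of the step `O=[C:8]([N:1]=[N+:2]=[N-:4])[c:9]1ccccc1C1CCC1>>[N:4]#[N:2].O=[C:8]=[N:1][c:9]1ccccc1C1CCC1` come at its saddle point, and where does that place the step among the others of its class?

C9-N1 has to form, while C9-C8 and N1-N2 have to break. The step drawn here, read from left to right, is a Curtius rearrangement.

The reactant `[N-:4]=[N+:2]=[N:1][C:8](=O)[c:9]1ccccc1C1CCC1` is a benzoyl azide, and its reacting atoms form one chain. C9 is a carbon of the benzene ring. C8 is the carbonyl carbon bonded to C9 and carries a doubly bonded oxygen. N1 is the azide nitrogen bonded to C8, N2 is the middle nitrogen of the azide group, and N4 is its terminal nitrogen. As drawn, N2 bears a formal positive charge and N4 a formal negative charge. On the ring carbon next to C9 stands a cyclobutyl group, the one substituent on the benzene ring beside the acyl azide group. The other four ring carbons carry hydrogen.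

Two products are drawn. One is `[N:4]#[N:2]`, dinitrogen, built from N2 and N4. The other is `O=[C:8]=[N:1][c:9]1ccccc1C1CCC1`, an aryl isocyanate, whose chain runs from the oxygen through C8 and N1 to C9. Each product is drawn with no formal charges.

Reading across the arrow, N1 has C8 and N2 as its neighbours in the reactant, and C8 and C9 in the isocyanate. C9-C8 breaks and C9-N1 forms, which moves the ring carbon C9 from C8 to N1. N1-N2 breaks, which releases the N2 and N4 pair. C8-N1 rises to a double bond, and C8 keeps its doubly bonded oxygen. N2-N4 is drawn double in the azide group and triple in dinitrogen. One bond therefore forms, two break, and two others change their order. The cyclobutyl group and the benzene ring reappear unchanged in the isocyanate, with N1 on the ring carbon that carried C8 in the reactant.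

A bond's progress is the share made of its change in Wiberg bond order from end to end of the path; the energies, electronic, in the gas phase, at B3LYP-D3(BJ)/def2-SVP, count from the minimum at the reactant end of the path. The step has a barrier of 36.8 kcal/mol and a reaction energy of -49.8 kcal/mol. The saddle point has C9-N1 at 2.13 Å (bond order 0.18), C9-C8 at 1.55 Å (bond order 0.81) and N1-N2 at 1.76 Å (bond order 0.52). 34%: so far, on the mean, the three forming and breaking bonds have come at the saddle point; over 205 steps of the class, computed alike, the median is 34%, and the middle eight tenths run from 33% to 36%: this step lies at that median. Up to a reaction energy of -47.6 kcal/mol, their median, these steps make up the more downhill half, with saddle points at a median of 35%; the other half at 34%: within a point of each other: in this class the two halves do not part; this step is of the more downhill half. Three classes, computed alike and ordered by their median reaction energies, each with that median and, behind it, the median of how far the bonds have come at its saddle points: this step's class, 205 steps: -47.6 kcal/mol, 34%; a Claisen-type [3,3]-sigmatropic rearrangement of an allyl vinyl or allyl aryl ether, sulfide or amine, 2,118 steps: -16.3 kcal/mol, 44%; a loss of dihydrogen from a five-membered ring (a 1,4-elimination across the ring), 159 steps: +9.0 kcal/mol, 47%. In this step's class the bonds have come within 2 points of the class's median in eight of ten or more of the steps: so much to allow for on a next step of the class. With the geometries unchanged, a better level, ωB97M-V/def2-TZVP, gives this step a barrier of 27.7 kcal/mol and a reaction energy of -58.0 kcal/mol. At ωB97M-V/def2-TZVP the median reaction energy for this step's class would be about -56 kcal/mol in place of -47.6 kcal/mol.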